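Looking at `CC(=O)O/[CH:9]=[CH:8]\[O:4][CH2:5][C:3]#[CH:2]>>CC(=O)O[C@H:9]([CH:2]=[C:3]=[CH2:5])[CH:8]=[O:4]`, the forecaster thought of six atoms cycling through one ring, with bond order flowing around it.

The step drawn here, read from left to right, is a propargyl Claisen-type [3,3]-sigmatropic rearrangement to an allene.

I read the same structures and fix the connections. On the left, C9 and C8 share a double bond. C9 carries the ester oxygen. C8 carries O4. O4 is joined to C5, a methylene carbon. C5 is joined to C3, and C3 has a triple bond to C2, the terminal alkyne carbon. On the right, C9 still carries the ester oxygen and is also joined to C2. C8 is now an aldehyde carbon, with O4 as its carbonyl oxygen. C2, C3 and C5 now make up an allene.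

So I commit to the bond changes. C9-C2 forms. O4-C5 breaks. C8-O4 rises to a double bond. C5-C3 rises to a double bond. C9-C8 drops to a single bond. C3-C2 goes from triple to double. The reacting atoms form a ring of six atoms: C9, C8, O4, C5, C3 and C2.

Now I go back to the forecaster's reasoning on the height of the barrier. The forecaster reasoned that O4 was set up to become a carbonyl oxygen and that this would be the engine of the step. It thought a linear alkyne carbon would be a poorer partner for the new bond than an alkene carbon. It expected the allene to be a costly product as well. It concluded that these two points would push the barrier up.

Next come the lengths. The forecaster expected O4-C5 to be clearly loosened at the transition state and still far from broken. It expected C9-C2 to be the longer of the two. It reasoned that this pattern should appear when oxygen loses a bond and carbon gains one.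

One question remains, the look of the transition state. The forecaster judged that bond making and bond breaking would run roughly in step. It concluded that the transition state would be central.

I turn to the calculation now, and I take the height of the barrier before anything else. Barriers are counted from the reactant at its lowest located minimum; unless something else is named they are given in electronic energy, in the gas phase, at ωB97X-D/def2-TZVP//B3LYP-D3(BJ)/def2-SVP. For this step the calculation gives a barrier in electronic energy above the reactant at its lowest located minimum at ωB97X-D/def2-TZVP//B3LYP-D3(BJ)/def2-SVP in the gas phase that comes to 31.5 kcal/mol. The blind forecast of 30.0 kcal/mol for the barrier in electronic energy above the reactant at its lowest located minimum at ωB97X-D/def2-TZVP//B3LYP-D3(BJ)/def2-SVP in the gas phase lies 1.5 kcal/mol under the calculated value and counts as a hit.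

Across the whole step I take a reaction energy in electronic energy between the separate, relaxed molecules of the two sides at ωB97X-D/def2-TZVP//B3LYP-D3(BJ)/def2-SVP in the gas phase that comes to -25.8 kcal/mol.

What does the path look like? The path has a single stage. The saddle point carries a single imaginary frequency of 468i cm-1. I look at what moves in that mode. Of the stretching of the two forming and breaking bonds in the imaginary mode, C9-C2 makes up 50%, and of the stretching of the two forming and breaking bonds in the imaginary mode, O4-C5 makes up 50%.

Now the bonds, one at a time. I begin with the forming bond, which finishes with a C9-C2 distance of 1.51 Å at the product end of the path. The optimised structure of the saddle point has a C9-C2 distance of 2.28 Å at the transition state. The forecast of 2.20 Å for C9-C2 is 0.08 Å shorter than the calculated value and counts as a hit.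

I move on to the breaking bond, which starts from an O4-C5 distance of 1.42 Å at the reactant end of the path. In the calculation it reaches an O4-C5 distance of 1.88 Å at the transition state. The forecast of 1.95 Å for O4-C5 is 0.07 Å longer than the calculated value and counts as a hit.

Distances are settled, so I need bond orders and charges. Charges are IAO charges and bond orders are Wiberg bond orders in the IAO basis, at B3LYP-D3(BJ)/def2-SVP. For the two main bonds I note a bond order of 0.28 for C9-C2 at the transition state and a bond order of 0.46 for O4-C5. On the enol side of the ring I note a bond order of 1.39 for C8-O4 and a bond order of 1.45 for C9-C8. On the alkyne side I note a bond order of 1.39 for C5-C3 and a bond order of 2.46 for C3-C2.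

Then the two atoms of the breaking bond, each beside its own starting value. The oxygen has -0.32 e on O4 at the reactant end of the path, then -0.39 e on O4 at the transition state. The methylene carbon has -0.05 e on C5 at the reactant end of the path, then -0.14 e on C5 at the transition state.

Last question: how far have the bonds come? C9-C2 stands at 29% of its change in bond order, and O4-C5 stands at 50% of its change in bond order. By this measure bond breaking runs ahead of bond making, so they are less in step than the forecaster judged. The two forming and breaking bonds have made 40% of their change in bond order on average. The calculation adds a synchronicity of 0.73 at the transition state. The blind forecast that the transition state would be central does not hold: the transition state is early.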